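`C[C:9](c1ccccc1)=[N+:8]=[N-:4].C1[CH:1]=[CH:3]1`

Notes to self on the ring of reacting atoms. Five atoms make up the ring at the transition state: C9, N8 and N4 from one partner, C1 and C3 from the other. Going round it: C9 to N8, N8 to N4, N4 to C3, C3 to C1, C1 back to C9.

The partners are `C[C:9](c1ccccc1)=[N+:8]=[N-:4]` and `C1[CH:1]=[CH:3]1`. In the diazo compound C9 carries a methyl group and a phenyl group and is drawn double-bonded to N8, which bears the formal positive charge; the terminal N4 bears the formal negative charge. In the other partner C1 and C3 are the two ends of the double bond inside a three-membered carbon ring. The product is `C[C@@:9]1(c2ccccc2)[N:8]=[N:4][C@H:3]2C[C@@H:1]12`. It keeps the three-membered ring and has a new five-membered ring fused to it along C1 and C3.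

Bond bookkeeping from the drawings. C9-C1 forms. N4-C3 forms. C9-N8 drops to a single bond. C1-C3 drops to a single bond. N8 and N4 are drawn double-bonded on both sides of the arrow, and the formal charges are gone in the product.

Open questions for the walk along the path. Does the path have one stage or several? Where on it does the transition state lie? How high is the barrier? Where does each of the two new bonds reach the midpoint of its change? How long are they at the product end?

Conventions to fix once, for my later self: the bond orders are of Wiberg's kind, in the IAO basis and the charges are IAO charges. For the energies, unless something else is named, an energy here is an electronic energy at B3LYP-D3(BJ)/def2-SVP in the gas phase, and a barrier is counted from the complex of the two partners.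

On the overall shape, the path runs in one stage.

Starting at the reactant end, the things to look at are the two gaps across the ring, C9 to C1 and N4 to C3, with the energy beside them. In the calculation, 26% into the stretch of the path in which the bonds change, the electronic energy at B3LYP-D3(BJ)/def2-SVP in the gas phase stands at 10.6 kcal/mol above the complex of the two partners; C9-C1 is 2.35 Å long (bond order 0.22), N4-C3 is 2.37 Å long (0.20).

Next thing to locate is the top. Along the computed path the transition state lies at 30% of the stretch of the path in which the bonds change, and judged by how far the bond changes have come, the transition state is early. The path's own top corresponds to a barrier in electronic energy above the complex of the two partners at B3LYP-D3(BJ)/def2-SVP in the gas phase that comes to 10.8 kcal/mol. A single-point energy on the same geometries yields a barrier in electronic energy above the complex of the two partners at ωB97M-V/def2-TZVP//B3LYP-D3(BJ)/def2-SVP in the gas phase that comes to 12.5 kcal/mol.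

Then the midpoints of the two new bonds, each taken by itself. By the computed bond orders, C9-C1 reaches half of its change at 45% of the stretch of the path in which the bonds change. Likewise N4-C3 reaches half of its change at 50% of that stretch.

What remains is the product end, where the same two distances and the energy are again what to read. There the computed path has this: 96% into the stretch of the path in which the bonds change, the electronic energy at B3LYP-D3(BJ)/def2-SVP in the gas phase stands at 40.3 kcal/mol below the complex of the two partners; C9-C1 is 1.60 Å long (bond order 0.94), N4-C3 is 1.63 Å long (0.91).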